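Which groups sit on or next to the reacting atoms in `C[SiH:6](C)[C@@H:1]1[CH:3]=[CH:2][CH:9]=[C:7]1c1ccc(Br)cc1>>C[SiH:6](C)[C@H:3]1[CH:1]=[C:7](c2ccc(Br)cc2)[CH:9]=[CH:2]1`? C1 is the one saturated carbon of the ring, and it carries a hydrogen and the dimethylsilyl group through Si6. The silicon bears two methyl groups and one hydrogen of its own. On one side of C1 stands C7, which carries the para-bromophenyl group and no hydrogen. On the other side stands C3, which carries a single hydrogen.

As drawn, from left to right, this step is a [1,5]-sigmatropic shift of a silyl group around a cyclopentadiene ring.

What does the ring look like as drawn? Five carbons make it up: C1, C3, C2, C9 and C7, in that sequence around it. Two double bonds are drawn in the reactant, C3-C2 and C9-C7, and the single bond C2-C9 links them.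

Which bonds change at silicon? Si6-C1 breaks. Si6-C3 forms. C1 and C3 are ring neighbours in both structures, and Si6 keeps its two methyl groups and its hydrogen.

Which bonds change in the ring? C1-C7 rises to a double bond. C2-C9 rises to a double bond as well. C3-C2 drops to a single bond, and C9-C7 drops to a single bond. The ring itself keeps all five of its carbons.

What is new in the product, `C[SiH:6](C)[C@@H:3]1[CH:2]=[CH:9][C:7](c2ccc(Br)cc2)=[CH:1]1`? C3 is now the saturated carbon, bearing its hydrogen and the silyl group, and C1 is now a double-bond carbon bearing one hydrogen. The para-bromophenyl group stays on C7, with C1 now standing between the carbon that bears silicon and the carbon that bears the aryl group.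

Both barriers are electronic energies in the gas phase, counted from the reactant at its lowest located minimum, on geometries from B3LYP-D3(BJ)/def2-SVP. -2.0 kcal/mol: by so much this step's barrier moves from B3LYP-D3(BJ)/def2-SVP, 16.0 kcal/mol, to ωB97M-V/def2-TZVP, 14.0 kcal/mol. Its class, 212 steps computed alike, has a median of -1.7 kcal/mol for that change, with eight of ten from -2.6 kcal/mol to -1.3 kcal/mol: this step lies inside that span. The barrier at B3LYP-D3(BJ)/def2-SVP with the class's median added came within 0.9 kcal/mol of the barrier at ωB97M-V/def2-TZVP in eight of ten or more of these steps: allow for as much on a next step of the class. For this step too the sum came within the allowance: 14.3 kcal/mol, 0.3 kcal/mol from its barrier at ωB97M-V/def2-TZVP.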